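Start with what sits on the reacting atoms in the drawing: `[N-:6]=[N+:2]=[O:5].COC(C[C:3]#[CH:1])OC>>COC(C[c:3]1[n:6][n:2][o:5][cH:1]1)OC`. The step drawn here, read from left to right, is a 1,3-dipolar cycloaddition of nitrous oxide to an alkyne.

On the left you have two molecules. Which groups sit at the reacting atoms? Nitrous oxide is a chain of three atoms, N6, N2 and O5, with N2 in the middle; N6 carries a formal negative charge, N2 a formal positive one, and O5 none. The second molecule is `[CH:1]#[C:3]CC(OC)OC`, whose triple bond joins C1 and C3. C1 is the end of that alkyne and bears a hydrogen. C3 bears a methylene group, which leads on to a carbon with two methoxy groups.

On the right you have one molecule, `COC(C[c:3]1[cH:1][o:5][n:2][n:6]1)OC`, with a ring of five atoms. It carries no formal charge. What is new there? O5-C1 forms and N6-C3 forms, each joining an end of the nitrous oxide to an end of the triple bond. Which bonds are gone? No pair of atoms comes apart. C1-C3, triple on the left, is a ring bond on the right; O5-N2 and N2-N6, double on the left, are ring bonds too.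

Both reaction energies are taken between the separate, relaxed molecules of the two sides, the reactant side's energy being taken off the product side's; in this class two molecules become one; the geometries, the harmonic frequencies and the energies all come from one level, B3LYP-D3(BJ)/def2-SVP in the gas phase. This step's reaction energy: -46.5 kcal/mol in electronic energy, -42.7 kcal/mol with zero-point energy; the correction is +3.8 kcal/mol. Zero-point energy is what vibrations hold even at absolute zero, and the correction is its change from the reactant side to the product side; two molecules end as one, so free motion has turned into further vibrations, and the product side holds more zero-point energy. Class aside, over 30,156 computed steps in which two molecules become one, none larger than 28 non-hydrogen atoms, the median correction is +4.5 kcal/mol, four in five from +3.4 kcal/mol to +5.6 kcal/mol; so the rule by the count of molecules reads, for a step of no known class: its electronic reaction energy plus 4.5 kcal/mol, with 1.1 kcal/mol as the margin. That count is mostly of cycloadditions, though, and a whole class of any kind can lie outside its margin. In this class by itself 119 steps are counted: a median correction of +3.6 kcal/mol, with four in five from +3.3 kcal/mol to +3.8 kcal/mol; this step's own correction lies at the upper end of that range. The class's own rule puts the reaction energy with zero-point energy of a further step of the class at its electronic reaction energy plus 3.6 kcal/mol, margin 0.3 kcal/mol (how far that range reaches from its median: at least four in five of the counted steps stay within that margin); the two margins come from how far the corrections scatter; the error of the level itself is in neither. Worked on this step, the rule by the count of molecules gives -42.0 kcal/mol; the calculation has -42.7 kcal/mol; the two lie 0.7 kcal/mol apart, inside the count's margin of 1.1 kcal/mol. By the class's median, -46.5 kcal/mol plus 3.6 kcal/mol, the estimate for this step is -42.9 kcal/mol: a gap of 0.2 kcal/mol to the computed -42.7 kcal/mol, inside the class's margin of 0.3 kcal/mol; the nearer estimate is the class's.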